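`[CH:2]#[N+:4][CH2-:6].C[C:1]#[C:7]c1cccc(Cl)c1>>C[C:1]1=[C:7](c2cccc(Cl)c2)[CH:2]=[N:4][CH2:6]1`

`C[C:2]#[N+:4][CH2-:6].C[C:1]#[C:7]c1cccc(Cl)c1>>C[C:2]1=[N:4][CH2:6][C:1](C)=[C:7]1c1cccc(Cl)c1`

The pair shown is made of two reactions of a single class: each time, from left to right as drawn, a 1,3-dipolar cycloaddition of a nitrile ylide to an alkyne.

Both reactions have the same alkyne on the left-hand side: a triple bond C7-C1, with a methyl group on C1 and a meta-chlorophenyl ring on C7. Its partner there is a nitrile ylide, a chain of the three atoms C2, N4 and C6, with a positive formal charge on N4 and a negative one on the methylene end C6. On the right-hand side of each reaction stands one neutral molecule, a five-membered ring of C1, C7, C2, N4 and C6. Two bonds are new in it: C2-C7 forms and C6-C1 forms. No link between two atoms is gone. C7-C1 is a double bond in the ring, and the carbon-nitrogen triple bond of the ylide is a ring double bond. The one group that is changed sits on C2, an atom whose bonds change: the hydrogen member has a hydrogen atom there, the methyl member a methyl group. On the left-hand side this group stands at the carbon end of the ylide's triple bond; on the right-hand side it stands on the ring carbon that carries the new bond to C7.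

Neither kind of energy has structures of its own: structures and harmonic frequencies are those of B3LYP-D3(BJ)/def2-SVP; lower means more negative or less positive, and a lower member is named only where the two differ by more than 1.0 kcal/mol; what is compared throughout is the reaction energy at B3LYP-D3(BJ)/def2-SVP in the gas phase; a reaction energy is, for both members, the difference between the separate, relaxed molecules of the two sides, left-hand side subtracted from right-hand side; in the zero-point-corrected energy each molecule's electronic energy is raised by the zero-point energy of its harmonic vibrations.

In electronic energy the reaction energy of the hydrogen member is -89.4 kcal/mol and that of the methyl member -90.1 kcal/mol; neither is named as the lower, since 0.7 kcal/mol is too close to call.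

The hydrogen member has a reaction energy of -83.4 kcal/mol in the zero-point-corrected energy, the methyl member one of -84.7 kcal/mol: a difference of 1.3 kcal/mol, and the methyl member lies lower.

The difference, the methyl member's reaction energy less the hydrogen member's, is what a formal exchange would cost or give: the methyl member's reaction forwards together with the hydrogen member's backwards.

The hydrogen member's reaction energy shifts by +6.0 kcal/mol between electronic energy and the zero-point-corrected energy; the methyl member's shifts by +5.4 kcal/mol; the difference reads -0.7 kcal/mol in electronic energy and -1.3 kcal/mol in the zero-point-corrected energy and so changes by 0.6 kcal/mol.

In this class, where 175 pairs of 187 reactions are counted, the median sizes are 5.7 kcal/mol for the shift of a reaction energy and 0.1 kcal/mol for the change of a difference; in eight pairs out of ten the change stays at 0.7 kcal/mol or less; 99 pairs can be ranked in electronic energy, and in the zero-point-corrected energy the ranking is unchanged in 93, reversed in none and lost, as too close, in 6; this pair is one of the pairs counted for the class.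

In the case of one more pair from this class, the difference in electronic energy is kept as the estimate in the zero-point-corrected energy, with 0.7 kcal/mol either way covering eight cases out of ten; of the 99 ranked pairs the ranking survives in 93; single reaction energies are shifted at least twice as much, 5.7 kcal/mol against 0.1 kcal/mol in the median; the 0.7 kcal/mol reflects how the differences scatter, not how accurate the harmonic treatment is.

Carried over unchanged, this pair's difference would be off by 0.6 kcal/mol, within the 0.7 kcal/mol allowed; and a ranking is possible in the zero-point-corrected energy (the methyl member lower) but not in electronic energy.

How often such an estimate holds was counted on some computed cases of the class; for further cases it may hold less often.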